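Start from the drawing, `C[c:3]1[cH:6][cH:9]c(=O)o[cH:1]1.CC(C)(C)[C:5]#[CH:8]>>CC(C)(C)[C:5]1=[CH:8][C@H:1]2OC(=O)[C@@H:9]1[CH:6]=[C:3]2C`, and note which groups sit at the reacting atoms. As drawn, from left to right, this step is a Diels-Alder reaction of a 2-pyrone with an alkyne.

In the pyrone `C[c:3]1[cH:6][cH:9]c(=O)o[cH:1]1` the six-membered ring holds one ring oxygen and a lactone carbonyl. C1 carries a hydrogen and is bonded directly to the ring oxygen, and its neighbour C3 carries the methyl group. C9 carries a hydrogen and is bonded directly to the carbonyl carbon, and its neighbour C6 carries a hydrogen as well. C1, C3, C6 and C9 make up the diene: C3-C1 and C9-C6 are drawn as double bonds, joined through the single bond C6-C3. The partner `[CH:8]#[C:5]C(C)(C)C` is a terminal alkyne: C5 bears the tert-butyl group and C8 bears a hydrogen.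

Two bonds form. C9-C5 joins the diene end at the carbonyl to the alkyne carbon with the tert-butyl group. C1-C8 joins the diene end at the ring oxygen to the alkyne carbon with the hydrogen. C3-C1 drops to a single bond, and so does C9-C6. C6-C3 rises to a double bond. C5-C8 drops from a triple to a double bond.

New in `C[C:3]1=[CH:6][C@H:9]2C(=O)O[C@@H:1]1[CH:8]=[C:5]2C(C)(C)C` is an all-carbon ring of six atoms with C5-C8 and C6-C3 as its double bonds, and the ester link of the old pyrone ring bridges it between C1 and C9. Those two atoms are the bridgeheads and drawn stereocentres: C1 bears a hydrogen and the ester oxygen, C9 a hydrogen and the carbonyl carbon.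

Gas phase, electronic energies, barriers from the separated molecules; the geometries come from B3LYP-D3(BJ)/def2-SVP. This step's barrier reads 29.2 kcal/mol at B3LYP/def2-SVP and 18.5 kcal/mol at B3LYP-D3(BJ)/def2-SVP, a move by -10.7 kcal/mol. That move has a median of -10.0 kcal/mol in its class (77 steps computed alike) and runs from -11.0 kcal/mol to -8.9 kcal/mol in eight of ten: this step lies inside that span. Add the class's median to a barrier at B3LYP/def2-SVP: in eight of ten or more of these steps the sum lay within 1.1 kcal/mol of the barrier at B3LYP-D3(BJ)/def2-SVP; on a next step of the class allow for as much. On this step itself 29.2 kcal/mol with the median added gives 19.2 kcal/mol, 0.7 kcal/mol from the 18.5 kcal/mol at B3LYP-D3(BJ)/def2-SVP: within that allowance; taken as it is, the barrier at B3LYP/def2-SVP misses that at B3LYP-D3(BJ)/def2-SVP by 10.7 kcal/mol; this step is itself among the 77 steps counted.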